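Look at the groups on the reacting atoms in `O=[CH:6][CH2:3]CO>>[H][H].O=[C:6]=[CH:3]CO`. C6 is the aldehyde carbon: it carries the doubly bonded oxygen and H6. Its neighbour C3 carries H3, another hydrogen and the hydroxymethyl group. What must change? H3 and H6 leave their carbons and end up as a hydrogen molecule. So C3-H3 breaks, C6-H6 breaks and the new bond H3-H6 forms. C3-C6 rises to a double bond. On the product side, you see C6 with two double bonds, one to C3 and one to its oxygen, and the hydroxymethyl group is still on C3.

What do the reacting atoms look like at the saddle point? C3, H3, H6 and C6 form a ring of four atoms there. The saddle point and the minima on both sides were optimised at B3LYP-D3(BJ)/def2-SVP, and each other level is a single point on those geometries. Of these, B3LYP/def2-SVP has the basis set of the geometry's own level, while ωB97M-V/def2-TZVP differs from it in functional and in basis set. Take them in that order. How high is the barrier at each level, and how far apart do the numbers stand?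

Energies are given in electronic energy at B3LYP-D3(BJ)/def2-SVP in the gas phase, unless something else is named, and a barrier is counted from the minimum at the reactant end of the path. Start at home: the step has a barrier in electronic energy above the minimum at the reactant end of the path at B3LYP-D3(BJ)/def2-SVP in the gas phase that comes to 81.2 kcal/mol. The first single point gives a barrier in electronic energy above the minimum at the reactant end of the path at B3LYP/def2-SVP//B3LYP-D3(BJ)/def2-SVP in the gas phase that comes to 81.3 kcal/mol. Next in line, you find a barrier in electronic energy above the minimum at the reactant end of the path at ωB97M-V/def2-TZVP//B3LYP-D3(BJ)/def2-SVP in the gas phase that comes to 84.5 kcal/mol.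

Now turn to the two ends of the path. What separates the reactant from the products? Start at home again: the step comes with a 33.6 kcal/mol reaction energy in electronic energy between the minima at the two ends of the path at B3LYP-D3(BJ)/def2-SVP in the gas phase. The first single point has a 33.0 kcal/mol reaction energy in electronic energy between the minima at the two ends of the path at B3LYP/def2-SVP//B3LYP-D3(BJ)/def2-SVP in the gas phase. Next in line stands a 34.9 kcal/mol reaction energy in electronic energy between the minima at the two ends of the path at ωB97M-V/def2-TZVP//B3LYP-D3(BJ)/def2-SVP in the gas phase.

Back to the barrier, then. How far does each single point stand from the geometry's own level? Take the first one. Set against B3LYP-D3(BJ)/def2-SVP, B3LYP/def2-SVP//B3LYP-D3(BJ)/def2-SVP moves the barrier, counted from the minimum at the reactant end of the path, by 0.1 kcal/mol, which counts as about the same, both in electronic energy in the gas phase. And the other one? Set against B3LYP-D3(BJ)/def2-SVP, ωB97M-V/def2-TZVP//B3LYP-D3(BJ)/def2-SVP raises the barrier, counted from the minimum at the reactant end of the path, by 3.3 kcal/mol, both in electronic energy in the gas phase.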